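`C[C:2](=[O:9])[C@H:6](C(F)(F)F)[SiH3:8]>>C/[C:2]([O:9][SiH3:8])=[CH:6]/C(F)(F)F`

`C[C:2](=[O:9])[C@H:6](c1ccncc1)[SiH3:8]>>C/[C:2]([O:9][SiH3:8])=[CH:6]/c1ccncc1`

One class holds both reactions shown: taken from left to right as drawn, either one is a 1,3-shift of a silyl group from carbon to oxygen.

The single change between the two reactions is the group on C6: a trifluoromethyl group in the trifluoromethyl member and, in the 4-pyridyl member, a 4-pyridyl ring joined through the ring carbon opposite the nitrogen. On the left-hand side of each reaction stands a ketone: C2 carries a methyl group and O9, and its neighbour C6 carries one hydrogen, the silyl silicon Si8 and the varied group. On the right-hand side of each stands a silyl enol ether, with O9 between C2 and Si8. For both members, the right-hand side has the new bond Si8-O9 and has lost Si8-C6. C2-O9 drops to a single bond, and C6-C2 rises to a double bond. The varied group stands on an atom whose bonds change, on either side of each reaction. On the left-hand side it shares C6 with Si8, next to the carbonyl carbon C2. On the right-hand side it stands on the C6 end of the carbon-carbon double bond, with O9 on the C2 end.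

Two reaction energies within 1.0 kcal/mol of each other are too close to call; otherwise the more negative one is named as the lower; the same structures, those optimised at B3LYP-D3(BJ)/def2-SVP, are used at both levels; for both members the reaction energy is taken between the reactant and the product, each at its lowest located minimum, right-hand side less left-hand side; the reaction energies compared are electronic ones, for the gas phase.

At B3LYP/def2-SVP the trifluoromethyl member shows a reaction energy of -7.4 kcal/mol, the 4-pyridyl member one of -10.5 kcal/mol: a difference of 3.1 kcal/mol, and the 4-pyridyl member lies lower.

The trifluoromethyl member has a reaction energy of -6.0 kcal/mol at B3LYP-D3(BJ)/def2-SVP, the 4-pyridyl member one of -9.1 kcal/mol; the difference comes to 3.1 kcal/mol, and the lower value belongs to the 4-pyridyl member.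

On paper, the 4-pyridyl member's reaction forwards and the trifluoromethyl member's backwards add up to an exchange, whose energy is the 4-pyridyl member's reaction energy less the trifluoromethyl member's.

The shifts from B3LYP/def2-SVP to B3LYP-D3(BJ)/def2-SVP are +1.4 kcal/mol (the trifluoromethyl member) and +1.4 kcal/mol (the 4-pyridyl member); the difference is -3.1 kcal/mol both times: unchanged to the tenth.

Within the class (196 counted pairs from 185 reactions), 0.6 kcal/mol is the median size of a difference's change, 1.4 kcal/mol that of a reaction energy's shift; in eight pairs out of ten the change is 1.4 kcal/mol or less; a lower member is named at B3LYP/def2-SVP in 156 pairs; at B3LYP-D3(BJ)/def2-SVP that member stays lower in 135, gives way in none, and the call is too close in 21; this pair was itself counted.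

In the case of one more pair from this class, the difference at B3LYP/def2-SVP is kept as the estimate at B3LYP-D3(BJ)/def2-SVP, with 1.4 kcal/mol either way covering eight cases out of ten; in 135 of the 156 ranked pairs the lower member stays the same; single reaction energies are shifted at least twice as much, 1.4 kcal/mol against 0.6 kcal/mol in the median; what is measured is the change of level, not the error of either level.

The rule holds exactly here: the difference is the same to the tenth at both settings; at B3LYP/def2-SVP as at B3LYP-D3(BJ)/def2-SVP, the lower reaction energy belongs to the 4-pyridyl member.

How often such an estimate holds was counted on some computed cases of the class; for further cases it may hold less often.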